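Start with what you can read off the drawing. Take the dipole, `CC(C)(C)[N+:2](=[CH2:7])[O-:6]`: N2 carries a tert-butyl group, a double bond to the methylene carbon C7 and a single bond to O6. N2 bears the formal positive charge and O6 the formal negative one. Now take the alkene, `COC(=O)[CH:3]=[CH2:4]`. C3 carries the methoxycarbonyl group and one hydrogen, while C4 is a bare methylene end with two hydrogens. Put the two side by side and you have the step itself: `CC(C)(C)[N+:2](=[CH2:7])[O-:6].COC(=O)[CH:3]=[CH2:4]>>COC(=O)[C@@H:3]1[CH2:7][N:2](C(C)(C)C)[O:6][CH2:4]1`.

The step drawn here, read from left to right, is a 1,3-dipolar cycloaddition of a nitrone to an alkene.

Look at how the labels pair up. C7 ends up bonded to C3, the carbon with the methoxycarbonyl group, and O6 ends up bonded to C4, the methylene end. So two bonds form, C7-C3 and O6-C4, and a ring of five atoms closes, running N2, C7, C3, C4, O6. You also see that C7-N2 drops to a single bond and that C3-C4 drops to a single bond. The tert-butyl group stays on N2, the methoxycarbonyl group stays on C3, and the product, `COC(=O)[C@H:3]1[CH2:4][O:6][N:2](C(C)(C)C)[CH2:7]1`, carries no formal charge. The transition state in this calculation is exo, and the carbonyl group on C3 is s-cis.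

With the drawing read, you can turn to the path. Here the level is B3LYP-D3(BJ)/def2-SVP in the gas phase, energies are told in electronic energy and a barrier is measured from the complex of the two partners, save where something else is named. The bond orders are of Wiberg's kind, in the IAO basis and the charges are IAO charges. The path runs in one stage.

Keep your eye on C7 and C3, and on O6 and C4, the two pairs of atoms that are joining. What do you see at these two pairs partway along? At 50% of the stretch of the path in which the bonds change, the electronic energy at B3LYP-D3(BJ)/def2-SVP in the gas phase is 10.8 kcal/mol above the complex of the two partners, with C7-C3 at 2.27 Å (bond order 0.31), O6-C4 at 1.97 Å (0.42).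

Where, then, does the transition state lie? The transition state is reached at 54% of the stretch of the path in which the bonds change. And how far have the bond changes come at that point? Judged by how far the bond changes have come at the transition state, 42% on average (under 40% early, over 60% late), the transition state is central; the per cent of the stretch says where it lies on the way, which is another measure.

How high is that point? The path has a barrier of 11.0 kcal/mol at B3LYP-D3(BJ)/def2-SVP in the gas phase, in electronic energy, above the complex of the two partners. Beside it stands a barrier of 13.0 kcal/mol at ωB97M-V/def2-TZVP//B3LYP-D3(BJ)/def2-SVP in the gas phase, in electronic energy, above the complex of the two partners.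

Now go on past the top and return to the same two pairs, C7 with C3 and O6 with C4. What do their distances and bond orders show further along? At 77% of the stretch of the path in which the bonds change, the electronic energy at B3LYP-D3(BJ)/def2-SVP in the gas phase is 3.6 kcal/mol above the complex of the two partners, with C7-C3 at 1.96 Å (bond order 0.65), O6-C4 at 1.69 Å (0.75).

From the point at 77% of that stretch the energy has 22.6 kcal/mol yet to fall to the minimum at the product end of the path. The calculation gives a reaction energy of -19.0 kcal/mol at B3LYP-D3(BJ)/def2-SVP in the gas phase, in electronic energy, between the minima at the two ends of the path.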